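The two reactants are `C=C` and `N/C(O)=C(\N)O`. In the labelled form `[CH2:8]=[CH2:9]`, each carbon of the double bond carries two hydrogens, and one hydrogen on each carbon takes part: H8 on C8 and H9 on C9. In `N/[C:3](O)=[C:5](\N)O`, each of the alkene carbons C3 and C5 bears one amino group and one hydroxy group, so four heteroatom substituents sit directly on the reacting atoms. The products are `[CH:8]#[CH:9]` and `N[CH:3](O)[CH:5](N)O`. Setting the two sides next to each other shows what has to change. C8-H8 breaks and C9-H9 breaks. C3-H8 forms and C5-H9 forms. C9-C8, a double bond in the reactant, is drawn as a triple bond in the product. C5-C3 drops to a single bond. The six atoms C8, H8, C3, C5, H9 and C9 make up a ring at the transition state.

From the structures alone, the forecaster pictured a pairwise transfer of the two hydrogens without separation of charge. It reasoned that the conversion of the hydrogen-giving partner into its product should cost a great deal. It reasoned also that saturating the substituted alkene should give back less, because the amino and hydroxy groups were thought to stabilise the double bond. The forecaster concluded that the saddle point should lie close to the products in shape. The breaking bonds were therefore expected to be clearly stretched, and the forming bonds were expected to be already fairly short. The forecaster judged that the breaking bonds would have given up a greater share of their bond order than the forming bonds would have taken on, so that C8-H8 should stand further along than C5-H9. For the barrier, the forecaster argued that transfers of this kind should be intrinsically costly and that the energy difference between the two sides would add to that cost.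

How long are the four bonds to hydrogen at the saddle point? The calculated geometry has C5-H9 at 1.16 Å and C3-H8 at 1.50 Å and C9-H9 at 1.79 Å and C8-H8 at 1.24 Å at the transition state. On the forming bond at C5: the forecast of 1.41 Å for C5-H9 came out 0.25 Å too long. On the breaking bond at C8: the forecast of 1.37 Å for C8-H8 came out 0.13 Å too long, which counts as a hit.

How far has each bond come? A definition is needed here: bond orders are Wiberg bond orders in the IAO basis and charges are IAO charges, at B3LYP-D3(BJ)/def2-SVP on the data set's geometries. For the transfer of H9, C9-H9 has made 79% of its change in bond order at the transition state, and C5-H9 has made 78% of its change in bond order. For the transfer of H8, C8-H8 has made 37% of its change in bond order, and C3-H8 has made 35% of its change in bond order. The two forming bonds can be set side by side: the bond order of C5-H9 at the transition state, 0.73, is larger than that of C3-H8, 0.32. The same can be done for the two breaking bonds: the bond order of C9-H9 at the transition state, 0.20, is smaller than that of C8-H8, 0.61. On which of the two bonds picked out above is further along: the blind forecast that C8-H8 would be further along than C5-H9 at the transition state does not hold: at the transition state, C5-H9 is further along than C8-H8. The carbon skeletons of both partners have changed as well, and the calculation gives a C9-C8 bond order of 2.32 at the transition state and a C5-C3 bond order of 1.04. Over the four bonds to hydrogen, on average the four forming and breaking bonds stand at 57% of their change in bond order, and this is a central transition state.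

What remains is the height of the saddle point. A convention applies to the energies: unless something else is named, an energy here is an electronic energy at B3LYP-D3/TZVP in the gas phase, and a barrier is counted from the separate reactants, each as the data set optimised it on its own. The energies are the RGD1 data set's own, at B3LYP-D3/TZVP; the set assigned the saddle point to this reaction with a trained classifier and reports no path followed from it at a DFT level; bond orders and charges are ours, at B3LYP-D3(BJ)/def2-SVP on the data set's geometries. The calculation gives a barrier of 63.4 kcal/mol in electronic energy at B3LYP-D3/TZVP in the gas phase (above the separate reactants, each as the data set optimised it on its own). On this quantity, the blind forecast of 63.0 kcal/mol for the barrier in electronic energy at B3LYP-D3/TZVP in the gas phase (above the separate reactants, each as the data set optimised it on its own) came out 0.4 kcal/mol too low, which counts as a hit. The comparison of the two sides comes out as a reaction energy of 20.5 kcal/mol in electronic energy at B3LYP-D3/TZVP in the gas phase (between the molecules of the two sides, each as the data set optimised it on its own). For the back reaction the calculation gives a 42.9 kcal/mol reverse barrier in electronic energy at B3LYP-D3/TZVP in the gas phase (above the separate products, each as the data set optimised it on its own). A second calculation, at the more reliable ωB97M-V/def2-TZVP//B3LYP-D3(BJ)/def2-SVP and with each molecule at its lowest located minimum, gives this step a forward barrier of 68.9 kcal/mol and a reaction energy of +13.5 kcal/mol.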